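Look at what sits around the reacting atoms in this step: `N#Cc1ccc([C@@H:7]([CH:2]=[CH2:3])[O:6][C:5](C(Cl)(Cl)Cl)=[NH:4])cc1>>N#Cc1ccc(/[CH:7]=[CH:2]/[CH2:3][NH:4][C:5](C(Cl)(Cl)Cl)=[O:6])cc1`. On the left, you can see that C7 carries a benzene ring with a cyano group at the far side of that ring. C7 also carries O6 and the alkene carbon C2, and C2 is double-bonded to the terminal carbon C3. O6 is joined to C5, and C5 carries the trichloromethyl group and a double bond to N4. Now compare the right side, and you can read off what must change. N4-C3 forms and O6-C7 breaks. C5-O6 rises to a double bond and C7-C2 rises to a double bond, while N4-C5 drops to a single bond and C2-C3 drops to a single bond. The step drawn here, read from left to right, is a [3,3]-sigmatropic rearrangement of an allylic imidate to an amide (the Overman type). The reacting atoms form a ring of six atoms at the transition state, and its shape is a chair.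

What would you expect from these structures alone? The forecaster reasoned that a thermally allowed and concerted step would pass through a single transition state with no intermediate. The forecaster thought the formation of an amide carbonyl from an imidate would give a large driving force and favour an early position. The forecaster expected the cyano group to leave C7 less able to stabilise positive charge, and it judged that this would restrain the dissociative character. It concluded that the transition state should sit central. The forecaster reasoned that the trichloromethyl group would pull electron density from N4 and make it a poorer nucleophile. It expected O6-C7 to change before N4-C3. The forecaster thought the trichloromethyl group would lower the barrier relative to a plain acetimidate.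

Now you can follow the path. Energies are given in electronic energy at B3LYP-D3(BJ)/def2-SVP in the gas phase, unless something else is named, and a barrier is counted from the minimum at the reactant end of the path. By bond order is meant the Wiberg bond order in the IAO basis, by charge the IAO charge. How many stages do you get? The blind forecast that the path would run in one stage holds: the path runs in one stage.

Where does the transition state lie? The transition state comes at 40% of the stretch of the path in which the bonds change. Look at N4-C3 and O6-C7 there: at 40% of the stretch of the path in which the bonds change the electronic energy at B3LYP-D3(BJ)/def2-SVP in the gas phase is 26.3 kcal/mol above the minimum at the reactant end of the path, with N4-C3 at 2.37 Å (bond order 0.21), O6-C7 at 2.00 Å (0.35). The blind forecast that the transition state would be central holds: the two forming and breaking bonds have made 41% of their change in bond order at the transition state, on average: by that measure (under 40% early, over 60% late) it is central; where it lies on the way, in per cent of the stretch, is another measure.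

Do the two bonds change together or one after the other? The blind forecast that O6-C7 would change before N4-C3 along the path holds: along the path N4-C3 lags behind O6-C7. Take each bond in turn: O6-C7 reaches half of its change at 33% of the stretch of the path in which the bonds change, while N4-C3 reaches half of its change at 62% of that stretch.

How high is the climb? The calculation finds a 33.4 kcal/mol barrier in electronic energy above the minimum at the reactant end of the path at ωB97M-V/def2-TZVP//B3LYP-D3(BJ)/def2-SVP in the gas phase and, beside it, a 26.3 kcal/mol barrier in electronic energy above the minimum at the reactant end of the path at B3LYP-D3(BJ)/def2-SVP in the gas phase. The blind forecast of 27.0 kcal/mol for the barrier in electronic energy above the minimum at the reactant end of the path at B3LYP-D3(BJ)/def2-SVP in the gas phase came out 0.7 kcal/mol too high, which counts as a hit.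

Now look again at N4-C3 and O6-C7: at 98% of the stretch of the path in which the bonds change the electronic energy at B3LYP-D3(BJ)/def2-SVP in the gas phase is 0.4 kcal/mol below the minimum at the reactant end of the path, with N4-C3 at 1.54 Å (bond order 0.91), O6-C7 at 2.44 Å (0.03). At 98% of that stretch the path is not yet at its end: the energy there lies 23.7 kcal/mol above the minimum at the product end of the path. The calculation gives a reaction energy of -24.1 kcal/mol in electronic energy between the minima at the two ends of the path at B3LYP-D3(BJ)/def2-SVP in the gas phase.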